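`[H]/N=C(/N)[C:9](=O)[C:2](=[O:8])[NH:5]N`

The bonds to be made and broken all lie among N5, C2 and C9 of `[H]/N=C(/N)[C:9](=O)[C:2](=[O:8])[NH:5]N>>[O+:8]#[C-:2].[H]/N=C(/N)[C:9](=O)[NH:5]N`. What is called its class here: steps of two public data sets, computed anew, whose bonds form, break and change in order between the same elements and in the same pattern as this one's.

One molecule goes in and two come out. The reactant is an open chain with no ring anywhere. Read from one end, it starts at an amidine carbon that carries an imine nitrogen with its hydrogen and an amino group. Next to that carbon stands C9, a carbonyl carbon with its own oxygen. Next to C9 stands C2, another carbonyl carbon, double-bonded to O8. Then comes N5, which carries one hydrogen and a terminal amino group. So C9 and C2 are adjacent carbonyl carbons, and C2 with N5 forms the hydrazide end of the chain. C2 has three neighbours as drawn: O8, C9 and N5.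

One bond forms, N5-C9. Two bonds break, C9-C2 and N5-C2. C2-O8 is drawn double in the reactant and triple in the product. The bonds of the amidine carbon's two nitrogens and of the terminal amino group are drawn the same on both sides. The transition state holds three of the four labelled atoms in a ring, N5, C2 and C9, and C2-O8 lies outside that ring.

The products are carbon monoxide, `[C-:2]#[O+:8]`, made of C2 and O8 with a formal negative charge on C2 and a formal positive charge on O8, and the hydrazide `[H]/N=C(/N)[C:9](=O)[NH:5]N`, where N5 is now bonded to C9 and C9 is the one carbonyl carbon left in the chain.

Both barriers are electronic energies in the gas phase, counted from the minimum at the reactant end of the path, on geometries from B3LYP-D3(BJ)/def2-SVP. 62.2 kcal/mol at B3LYP/def2-SVP, 61.2 kcal/mol at B3LYP-D3(BJ)/def2-SVP: this step's barrier moves by -1.0 kcal/mol between the two. Over 58 steps of the class, computed alike, that change has a median of -0.6 kcal/mol; its middle eight tenths run from -1.3 kcal/mol to -0.1 kcal/mol: this step lies inside that span. Add the class's median to a barrier at B3LYP/def2-SVP: in eight of ten or more of these steps the sum lay within 0.7 kcal/mol of the barrier at B3LYP-D3(BJ)/def2-SVP; on a next step of the class allow for as much. For this step too the sum came within the allowance: 61.6 kcal/mol, 0.4 kcal/mol from its barrier at B3LYP-D3(BJ)/def2-SVP; taken as it is, the barrier at B3LYP/def2-SVP misses that at B3LYP-D3(BJ)/def2-SVP by 1.0 kcal/mol; this step is one of the 58 steps counted.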